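This case opens at the reactant end of the path, where the drawing shows two partners with no bond between them. The reaction as drawn is `O=C1CC[N+:1](=[CH2:5])[N-:2]1.C[C:6]#[C:7]c1ccoc1>>C[C:6]1=[C:7](c2ccoc2)[N:2]2C(=O)CC[N:1]2[CH2:5]1`. As drawn, from left to right, this step is a 1,3-dipolar cycloaddition of an azomethine imine to an alkyne.

The first partner, `[CH2:5]=[N+:1]1CCC(=O)[N-:2]1`, is built on a five-membered ring that holds two nitrogen atoms, two methylene groups and a carbonyl carbon. Its formal charges sit on neighbouring atoms. N1 bears the plus charge and carries a double bond to the exocyclic methylene carbon C5, while N2 bears the minus charge and is joined to N1 and to the carbonyl carbon. The second partner, `C[C:6]#[C:7]c1ccoc1`, is an internal alkyne: C6 bears a methyl group and C7 bears a furan ring.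

The drawing on the right joins these two molecules at both ends. Two bonds form, C5-C6 and N2-C7. One joins the methylene end of the ring partner to an alkyne carbon, and the other joins the anionic nitrogen to the remaining alkyne carbon. C5-N1 drops to a single bond. C6-C7 is drawn triple on the left and double on the right, with the methyl group and the furan ring in place on its two carbons. The product as drawn holds two five-membered rings that share a nitrogen-nitrogen bond, and neither formal charge remains in it.

The drawing leaves open the course of these changes along the path, and for that the account turns to the calculation. Unless something else is named, barriers are counted from the complex of the two partners and given in electronic energy, in the gas phase, at B3LYP-D3(BJ)/def2-SVP. The bond orders are of Wiberg's kind, in the IAO basis.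

The atoms to watch are C5 with C6 and N2 with C7: the point at 3% of the stretch of the path in which the bonds change has an electronic energy at B3LYP-D3(BJ)/def2-SVP in the gas phase of 8.7 kcal/mol above the complex of the two partners, with 2.60 Å for C5-C6 (bond order 0.07), 2.73 Å for N2-C7 (0.05).

Where does the transition state lie? The transition state lies at 30% of the stretch of the path in which the bonds change. How high does it stand? The calculation gives a 14.9 kcal/mol barrier in electronic energy above the complex of the two partners at B3LYP-D3(BJ)/def2-SVP in the gas phase. The same saddle point carries a 19.1 kcal/mol barrier in electronic energy above the complex of the two partners at ωB97M-V/def2-TZVP//B3LYP-D3(BJ)/def2-SVP in the gas phase.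

How far have the bond changes come at that point? Judged by how far the bond changes have come at the transition state, 28% on average (under 40% early, over 60% late), the transition state is early; the per cent of the stretch says where it lies on the way, which is another measure. Which of the two new bonds has come further there? At the transition state, C5-C6 is further along than N2-C7. And do the bonds change together or one after the other? Along the path N2-C7 lags behind C5-C6. Along the path the bonds change in one stage.

Then N2 and C7 are the atoms to look at: the point at 74% of the stretch of the path in which the bonds change has an electronic energy at B3LYP-D3(BJ)/def2-SVP in the gas phase of 8.6 kcal/mol below the complex of the two partners, with 1.55 Å for C5-C6 (bond order 0.93), 1.94 Å for N2-C7 (0.65).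

The point at 74% of that stretch is not the path's end: its energy stands 40.3 kcal/mol above the minimum at the product end of the path. The calculation finds a reaction energy that comes to -48.9 kcal/mol in electronic energy between the minima at the two ends of the path at B3LYP-D3(BJ)/def2-SVP in the gas phase.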